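`F[C:9]([CH:8]=[CH2:5])=[CH2:6].N#C/[CH:2]=[CH:4]/Cl`

Two new carbon-carbon bonds are needed here: C5-C4 forms and C6-C2 forms. They join the two methylene ends of the diene `F[C:9]([CH:8]=[CH2:5])=[CH2:6]` to the two alkene carbons of `N#C/[CH:2]=[CH:4]/Cl`. In the same step C5-C8 drops to a single bond, C9-C6 drops to a single bond and C4-C2 drops to a single bond, while C8-C9 rises to a double bond. The outcome is the cyclohexene `N#C[C@H:2]1[CH2:6][C:9](F)=[CH:8][CH2:5][C@@H:4]1Cl`, in which C9 keeps its fluorine, C2 its cyano group and C4 its chlorine. At the transition state the reacting atoms form a ring of six, and the approach is endo.

For anybody planning this cycloaddition the plain question is: how high is the barrier? A second question hides inside it: high above what? And a third: how does the answer depend on the method used for the energy?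

A convention comes before any number: unless something else is named, an energy here is an electronic energy at ωB97M-V/def2-TZVP on geometries from B3LYP-D3(BJ)/def2-SVP in the gas phase, and a barrier is counted from the separated molecules. On that footing the saddle point carries a 22.2 kcal/mol barrier in electronic energy above the separated molecules at ωB97M-V/def2-TZVP//B3LYP-D3(BJ)/def2-SVP in the gas phase.

Now the starting point of the count. The two partners can settle into a complex ahead of the saddle point, and that complex is a zero of its own. Counting from it, the same saddle point shows a 23.3 kcal/mol barrier in electronic energy above the complex of the two partners at ωB97M-V/def2-TZVP//B3LYP-D3(BJ)/def2-SVP in the gas phase. How far apart do the two zeros lie at the level of the geometries themselves? There, counted from the complex of the two partners the barrier in electronic energy at B3LYP-D3(BJ)/def2-SVP in the gas phase is 2.3 kcal/mol higher than counted from the separated molecules. The depth of the complex is no sharp number here: in a double-zeta basis close partners borrow each other's basis functions, and that lowers both the complex and the transition state by a few kcal/mol against the separated molecules.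

What remains is the method. The geometries stay as they are and only the energy is evaluated anew. Side by side, the barrier in electronic energy above the separated molecules in the gas phase, always with the saddle point and the minima on both sides as optimised at B3LYP-D3(BJ)/def2-SVP, comes to 16.0 kcal/mol at B3LYP-D3(BJ)/def2-SVP, 15.4 kcal/mol at B3LYP-D3(BJ)/6-31G(d), 19.3 kcal/mol at M06-2X/6-311+G(d,p), 23.5 kcal/mol at ωB97X-D/def2-TZVP and 22.2 kcal/mol at ωB97M-V/def2-TZVP. Each of these can be held against the geometry's own level. For the other small basis, set against B3LYP-D3(BJ)/def2-SVP, B3LYP-D3(BJ)/6-31G(d)//B3LYP-D3(BJ)/def2-SVP moves the barrier, counted from the separated molecules, by 0.6 kcal/mol, which counts as about the same, both in electronic energy in the gas phase. With the next functional, set against B3LYP-D3(BJ)/def2-SVP, M06-2X/6-311+G(d,p)//B3LYP-D3(BJ)/def2-SVP raises the barrier, counted from the separated molecules, by 3.2 kcal/mol, both in electronic energy in the gas phase. And for the range-separated one, set against B3LYP-D3(BJ)/def2-SVP, ωB97X-D/def2-TZVP//B3LYP-D3(BJ)/def2-SVP raises the barrier, counted from the separated molecules, by 7.5 kcal/mol, both in electronic energy in the gas phase.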